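Question: for the transfer of a methyl group from a sulfonium ion to bromide, `[Br-:9].CC[S@@+:8](C)[CH3:3]>>[Br:9][CH3:3].CC[S:8]C`, how high is the barrier, how long are the two changing bonds at the saddle point, and where along the way does the transition state lie?

The forecaster could see the drawn structures, the two bonds that change, the method and the medium; it could see no number of the calculation. The drawing says this much: partner A is `[Br-:9]`, which bears Br9, and partner B is `CC[S+:8](C)[CH3:3]`, which bears C3 and S8. S8 carries a formal positive charge and three alkyl groups, namely an ethyl group, a methyl group and the methyl carbon C3. The new bond Br9-C3 forms. The old bond C3-S8 breaks. What leaves is a neutral sulfide, `CCSC`, beside `CBr`.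

From these structures the forecaster reasoned that bromide would approach C3 from the side opposite to S8. It reasoned that the sulfide should leave readily, since the positive charge on S8 would be discharged as the old bond stretches. The forecaster thought that the polar medium would stabilise the two separate ions strongly and the transition state, with its charge spread out, to a smaller degree. The forecaster argued that this should raise the barrier above what an anion meeting a cation in a vacuum would face, and that the cost of bringing two species together should come on top. For the geometry, the forecaster pictured bromide as a big, soft nucleophile whose bond to carbon should already be long in the product, so that the forming bond would be stretched somewhat beyond that at the saddle point. The forecaster assumed that the bond from carbon to sulfur should be stretched to a like extent relative to its resting length. With a strong nucleophile and a good neutral leaving group, the transition state was expected to be central.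

Now to the optimised structures, beginning with the geometry. As to the course of the reaction, the path runs in one stage, and the saddle point has a single imaginary frequency of 440i cm-1. The forming bond appears there as Br9-C3 measuring 2.44 Å at the transition state, to be set beside Br9-C3 measuring 1.97 Å at the product end of the path. The blind forecast of 2.45 Å for Br9-C3 at the transition state is 0.01 Å longer than the calculated value and counts as a hit. The breaking bond starts as C3-S8 measuring 1.81 Å at the reactant end of the path and the saddle point has C3-S8 measuring 2.45 Å at the transition state. For this second distance, the forecast of 2.35 Å for C3-S8 is 0.10 Å shorter than the calculated value and counts as a hit.

The next question is how far the two bonds have come. A word on terms: by bond order is meant the Wiberg bond order in the IAO basis, by charge the IAO charge, at B3LYP-D3(BJ)/ma-def2-SVP (with p functions on hydrogen). The analysis finds that Br9-C3 has made 52% of its change in bond order at the transition state and that C3-S8 has made 60% of its change in bond order. Furthermore, on average the two forming and breaking bonds stand at 56% of their change in bond order. On the position of the saddle point, the blind forecast that the transition state would be central holds: the transition state is central.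

The charges move along with the bonds. The bromine atom goes from a charge of -0.99 e on Br9 at the reactant end of the path to a charge of -0.59 e on Br9 at the transition state. The sulfur atom goes from a charge of 0.73 e on S8 at the reactant end of the path to a charge of 0.27 e on S8 at the transition state. Counted over whole molecules, partner A has given up 0.41 e of charge at the transition state.

Last comes the energy, and with it a convention: what follows is free energy (harmonic, 1 atm) at ωB97M-V/def2-TZVP on geometries from B3LYP-D3(BJ)/ma-def2-SVP (with p functions on hydrogen) in a conductor-like polarizable continuum model of acetonitrile wherever nothing else is named, with each barrier counted from the separated molecules; the geometries were optimised in that medium too. The products lie at a reaction energy of 4.5 kcal/mol in free energy (harmonic, 1 atm) between the separate, relaxed molecules of the two sides at ωB97M-V/def2-TZVP//B3LYP-D3(BJ)/ma-def2-SVP (with p functions on hydrogen) in a conductor-like polarizable continuum model of acetonitrile. Two other functionals set the range for the climb, with a barrier of 25.6 kcal/mol in free energy (harmonic, 1 atm) above the separated molecules at B3LYP-D3(BJ)/def2-TZVP//B3LYP-D3(BJ)/ma-def2-SVP (with p functions on hydrogen) in a conductor-like polarizable continuum model of acetonitrile. The other yields a barrier of 32.2 kcal/mol in free energy (harmonic, 1 atm) above the separated molecules at ωB97X-D/def2-TZVP//B3LYP-D3(BJ)/ma-def2-SVP (with p functions on hydrogen) in a conductor-like polarizable continuum model of acetonitrile. The value to be judged is a barrier of 30.5 kcal/mol in free energy (harmonic, 1 atm) above the separated molecules at ωB97M-V/def2-TZVP//B3LYP-D3(BJ)/ma-def2-SVP (with p functions on hydrogen) in a conductor-like polarizable continuum model of acetonitrile. Regarding the height of the climb, the blind forecast of 18.0 kcal/mol for the barrier in free energy (harmonic, 1 atm) above the separated molecules at ωB97M-V/def2-TZVP//B3LYP-D3(BJ)/ma-def2-SVP (with p functions on hydrogen) in a conductor-like polarizable continuum model of acetonitrile lies 12.5 kcal/mol under the calculated value.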